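The structures as drawn, `c1ccc(cc1)CN1CCC(CC1)NC(=O)CC(=O)/[CH:1]=[CH:6]/c1ccc(c(OC)c1)O.[CH:2]1[CH:3]=[CH:4]C[CH:9]=1>>O=C(NC1CCN(CC1)Cc1ccccc1)CC([C@@H:1]1[C@H:9]2[CH:2]=[CH:3][C@H:4](C2)[C@H:6]1c1ccc(O)c(c1)OC)=O`, put an aryl ring on C6 and a ketone carbonyl on C1. The aryl ring bears a methoxy group and a hydroxy group. The carbonyl carbon is joined to a methylene group and then an amide. In the cyclopentadiene, C4 and C9 are the diene's two terminal carbons, joined through the ring's methylene group, and C3 and C2 are its inner carbons. Two bonds form, C6-C4 and C1-C9. C6-C1 falls to a single bond, C4-C3 and C2-C9 drop to single bonds, and C3-C2 becomes a double bond.

This is a Diels-Alder reaction.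

The forecaster was shown the drawings, the changing bonds, the method and what was asked, and no number. The forecaster reasoned that the ketone polarises the alkene and makes C6 the electrophilic end. The forecaster thought the aryl ring and its hydroxy and methoxy donors would lower the electrophilicity at C6. It expected C6-C4 to be shorter than C1-C9 at the saddle point, with a modest difference in the gas phase. For the barrier, the forecaster reasoned that the disubstituted alkene would give up its conjugation with both the aryl ring and the carbonyl. It thought the donors would weaken the main orbital interaction with the diene. It reasoned that the transition state would lose part of the contact holding the two partners. These costs should raise the barrier. The source of the energies and structures is OrbMol v2 (a neural network potential). The potential approximates ωB97M-V with def2-TZVPD. A small network trained on similar steps at the potential's target DFT level corrected both geometries and energies.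

The optimised transition state has 2.11 Å for C6-C4 and 2.31 Å for C1-C9 at the transition state. The forecast of 2.16 Å for C6-C4 came out 0.05 Å too long. For the other forming bond, the forecast of 2.30 Å for C1-C9 proved 0.01 Å too short. The two finished bonds show C6-C4 at 1.56 Å in the path's last minimum and C1-C9 measuring 1.57 Å at the product end of the path.

How far have the bonds changed at the saddle point? GFN2-xTB supplied charges and Wiberg bond orders. The new bonds appear as C6-C4 with a bond order of 0.36 at the saddle and C1-C9 with a bond order of 0.26. The alkene of the substrate shows C6-C1 with a bond order of 1.40. The diene shows C4-C3 with a bond order of 1.43, C3-C2 with a bond order of 1.40 and C2-C9 with a bond order of 1.49.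

How high is the step? Values are gas-phase electronic energy, counted from the two partners' complex. The computation shows a barrier of 18.5 kcal/mol. The blind guess of 21.0 kcal/mol for the barrier turned out 2.5 kcal/mol too high. Next comes an energy change of -24.4 kcal/mol from start to end of the path. The start is one located arrangement of the partners, in one conformer, which need not be the lowest. The carbonyl group on the alkene lies away from the diene (exo), and the other approach is not told here.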